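Start with the groups on and next to the reacting atoms in this step: `CC(=O)[C:9]([C:6](C)=[O:2])=[C:1]=[O:10].C[C:7]#[C:5]C>>CC(=O)[c:9]1[c:6](C)[o:2][c:7](C)[c:5](C)[c:1]1=[O:10]`. As drawn, from left to right, this step is a [4+2] cycloaddition of an alpha-oxoketene with an alkyne to a 4H-pyran-4-one. What do you see at C1? It is the central carbon of the ketene unit, double-bonded to O10 on one side and to C9 on the other. And C9? It carries two acetyl groups; the labelled one has C6 as its carbon, with a methyl group on it, and O2 as its oxygen. Now the partner: the alkyne is a chain of four carbons, and each carbon of its triple bond C7-C5 bears one methyl group. What is new on the product side? Two bonds form: O2-C7 and C1-C5. What is gone? No bond is lost outright, but bond orders change in the drawing: O2-C6 drops to a single bond, C9-C1 drops to a single bond, and C6-C9 rises to a double bond, while C7-C5, triple on the left, is drawn double on the right. And the product? It is one molecule with a six-membered ring that holds one oxygen atom. C6, C7 and C5 each bear a methyl group there, C9 bears the other acetyl group, and C1 is a ring carbonyl carbon with O10 as its oxygen. All energies are electronic energies in the gas phase; reaction energies are differences between the separate, relaxed molecules of the two sides; the geometries come from B3LYP-D3(BJ)/def2-SVP and stay the same at both levels. The reaction energy of this step is -52.3 kcal/mol at B3LYP/def2-SVP, -60.0 kcal/mol at B3LYP-D3(BJ)/def2-SVP; that is a shift of -7.7 kcal/mol. Within the class, over 277 counted steps, the shift has a median of -6.0 kcal/mol, eight of ten from -7.2 kcal/mol to -4.8 kcal/mol; among those counted, this step lies under that span. As to a further step of the class, take 6.0 kcal/mol off its reaction energy at B3LYP/def2-SVP to estimate the one at B3LYP-D3(BJ)/def2-SVP, allowing 1.2 kcal/mol (how far the span above reaches from its median); the margin is on the shift between the two levels alone, not on how accurate either level is. For this step the rule yields -52.3 kcal/mol less 6.0 kcal/mol, that is -58.3 kcal/mol; the value computed at B3LYP-D3(BJ)/def2-SVP is -60.0 kcal/mol; 1.7 kcal/mol apart, outside the margin.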